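In `C[C:5](C)=[N:2][C@H:3](O)[N:9](C)C>>C[C:5](C)(/[N:2]=[CH:3]/O)[N:9](C)C` the bond that has to form is N9-C5 and the bond that has to break is C3-N9. The bonds that change in this step: a carbon-nitrogen bond forms, a carbon-nitrogen bond breaks, a carbon-nitrogen single bond becomes a double bond and a carbon-nitrogen double bond becomes a single bond; the members of its class, steps that start from one molecule, drawn from a public data set and recomputed here, share this pattern. The class takes in which changing bonds share an atom and leaves out all else in a structure; in size the members go up to 10 non-hydrogen atoms. The reactant is a small, neutral open chain with no ring in it. C5 carries two methyl groups and is joined to N2 by a double bond. N2 has a single bond to C3, the one stereocentre as drawn. C3 bears a hydrogen, a hydroxyl group and the nitrogen N9, and N9 carries two methyl groups of its own. The dimethylamino group changes carbons in this step: N9 leaves C3 and lands on C5, the carbon of the double bond, and these two carbons are linked through N2, two bonds apart. At the saddle point the reacting atoms C3, N2, C5 and N9 form a ring of four atoms. C5-N2 drops to a single bond and C3-N2 rises to a double bond. In the product C5 is a saturated carbon with four single bonds, to its two methyl groups, N2 and N9. C3 now bears a hydrogen and the hydroxyl group and is no longer a stereocentre, and the new double bond is drawn with C5 and the hydroxyl group on opposite sides. On geometries from B3LYP-D3(BJ)/def2-SVP throughout: electronic energies in the gas phase, with barriers from the minimum at the reactant end of the path. Between B3LYP-D3(BJ)/def2-SVP and ωB97M-V/def2-TZVP this step's barrier moves by -1.2 kcal/mol: from 48.3 kcal/mol to 47.1 kcal/mol. The 116 steps of its class computed alike show -1.3 kcal/mol in the median for that change, eight of ten between -3.4 kcal/mol and +0.4 kcal/mol: this step lies inside that span. A median move of -1.3 kcal/mol is less than the scatter around it: the allowance counts for more than the median; for a next step of this class computed alike, add the class's median to its barrier at B3LYP-D3(BJ)/def2-SVP and allow 2.1 kcal/mol either way for the barrier at ωB97M-V/def2-TZVP: eight of ten or more of the counted steps lay inside. With nothing added this step's barriers at B3LYP-D3(BJ)/def2-SVP and at ωB97M-V/def2-TZVP lie 1.2 kcal/mol apart; once the median is added the distance is 0.1 kcal/mol (the sum: 47.0 kcal/mol): within the allowance. This step belongs to the 116 steps counted.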